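`F[C:9](=[CH2:7])[CH:2]=[O:6].C1CO[CH:8]=[CH:4]C1`

Six atoms carry all the change at the saddle point, and they close into a ring of six: C7, C9, C2 and O6 from one molecule, C4 and C8 from the other. The whole step is `F[C:9](=[CH2:7])[CH:2]=[O:6].C1CO[CH:8]=[CH:4]C1>>F[C:9]1=[CH:2][O:6][C@H:4]2CCCO[C@H:8]2[CH2:7]1`. The four-atom part is `F[C:9](=[CH2:7])[CH:2]=[O:6]`, a chain running from the methylene end C7 through the fluorine-bearing C9 and the aldehyde carbon C2 to the oxygen O6. The two-atom part is the ring double bond of `C1CO[CH:8]=[CH:4]C1`, where C8 is the carbon joined to the ring oxygen and C4 is its neighbour.

Reading the drawn structures, two new bonds are made. C7-C8 forms, and O6-C4 forms. Inside the four-atom chain the double bonds trade places: C7-C9 drops to a single bond, C2-O6 drops to a single bond, and C9-C2 rises to a double bond. Across the way, C8-C4 drops to a single bond. The result is `F[C:9]1=[CH:2][O:6][C@H:4]2CCCO[C@H:8]2[CH2:7]1`, two fused six-membered rings, each with one oxygen, and the fluorine still on C9. The approach located in the calculation is the exo one.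

The saddle point and the minima on both sides were optimised at B3LYP-D3(BJ)/def2-SVP in the gas phase. Every other level is a single point on those same structures. For someone who wants to quote a barrier for this step, the open questions are plain. What does going to each of the other levels do to the barrier height? Which way does each shift go, and by how much?

One convention before any energy: energies are given in electronic energy at B3LYP-D3(BJ)/def2-SVP in the gas phase, unless something else is named, and a barrier is counted from the separated molecules.

Take the shifts in turn, beginning with the same method and another basis set: set against B3LYP-D3(BJ)/def2-SVP, B3LYP-D3(BJ)/def2-TZVP//B3LYP-D3(BJ)/def2-SVP raises the barrier, counted from the separated molecules, by 3.7 kcal/mol, both in electronic energy in the gas phase. Next comes the second level with that basis set: set against B3LYP-D3(BJ)/def2-SVP, M06-2X/def2-TZVP//B3LYP-D3(BJ)/def2-SVP raises the barrier, counted from the separated molecules, by 7.1 kcal/mol, both in electronic energy in the gas phase. For the remaining level, set against B3LYP-D3(BJ)/def2-SVP, PBE0-D3(BJ)/def2-SVP//B3LYP-D3(BJ)/def2-SVP lowers the barrier, counted from the separated molecules, by 1.8 kcal/mol, both in electronic energy in the gas phase.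

Now the heights themselves, in that order of levels. The starting figure for this saddle point is a barrier of 22.9 kcal/mol in electronic energy above the separated molecules at B3LYP-D3(BJ)/def2-SVP in the gas phase. The first single point yields a barrier of 26.6 kcal/mol in electronic energy above the separated molecules at B3LYP-D3(BJ)/def2-TZVP//B3LYP-D3(BJ)/def2-SVP in the gas phase. The second comes out as a barrier of 30.1 kcal/mol in electronic energy above the separated molecules at M06-2X/def2-TZVP//B3LYP-D3(BJ)/def2-SVP in the gas phase. The third puts the step at a barrier of 21.1 kcal/mol in electronic energy above the separated molecules at PBE0-D3(BJ)/def2-SVP//B3LYP-D3(BJ)/def2-SVP in the gas phase.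

How does the energy of the whole reaction come out across these four levels? With the optimised structures' own method, the calculation finds a reaction energy of -26.3 kcal/mol in electronic energy between the separate, relaxed molecules of the two sides at B3LYP-D3(BJ)/def2-SVP in the gas phase. The next entry is a reaction energy of -19.7 kcal/mol in electronic energy between the separate, relaxed molecules of the two sides at B3LYP-D3(BJ)/def2-TZVP//B3LYP-D3(BJ)/def2-SVP in the gas phase. Then there is a reaction energy of -27.4 kcal/mol in electronic energy between the separate, relaxed molecules of the two sides at M06-2X/def2-TZVP//B3LYP-D3(BJ)/def2-SVP in the gas phase. The remaining single point has a reaction energy of -34.4 kcal/mol in electronic energy between the separate, relaxed molecules of the two sides at PBE0-D3(BJ)/def2-SVP//B3LYP-D3(BJ)/def2-SVP in the gas phase.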